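`C[C@@]1(c2ccc(F)cc2)C[C@@H:5]2[CH:8]=[CH:9][C@H:1]1[C:6](=O)[O:2]2`

C1 carries the carbonyl carbon C6 and stands next to a quaternary carbon, which bears a methyl group and a fluorophenyl group. C5 carries the ring oxygen O2 and a methylene group. C8 and C9 share a double bond and link C5 to C1.

The step as drawn is `C[C@@]1(c2ccc(F)cc2)C[C@@H:5]2[CH:8]=[CH:9][C@H:1]1[C:6](=O)[O:2]2>>O=[C:6]=[O:2].C[C@@]1(c2ccc(F)cc2)C[CH:5]=[CH:8][CH:9]=[CH:1]1`.

As drawn, from left to right, this step is a retro-Diels-Alder loss of carbon dioxide from the bicyclic adduct of a 2-pyrone and an alkene.

Which bonds change? C1-C6 breaks and C5-O2 breaks. C1-C9 and C8-C5 rise to double bonds, C9-C8 drops to a single bond, and O2-C6 rises to a double bond, so C6 and O2 leave as carbon dioxide.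

What could one say from the structures alone? The forecaster reasoned that forming carbon dioxide and a conjugated diene would outweigh the loss of two sigma bonds. It expected the step to run clearly downhill on the electronic surface. The forecaster reasoned that the stretching of the two breaking bonds would set the barrier. It expected the quaternary carbon to weaken C1-C6 slightly and to ease the barrier slightly. The fluorophenyl group was thought to be too remote to conjugate with the forming diene.

How high is the climb? Barriers are counted from the reactant at its lowest located minimum; unless something else is named they are given in electronic energy, in the gas phase, at ωB97M-V/def2-TZVP//B3LYP-D3(BJ)/def2-SVP. Here the calculation arrives at a 38.5 kcal/mol barrier in electronic energy above the reactant at its lowest located minimum at ωB97M-V/def2-TZVP//B3LYP-D3(BJ)/def2-SVP in the gas phase. The blind forecast of 32.0 kcal/mol for the barrier in electronic energy above the reactant at its lowest located minimum at ωB97M-V/def2-TZVP//B3LYP-D3(BJ)/def2-SVP in the gas phase lies 6.5 kcal/mol under the calculated value.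

What does the kind of energy do to that number? First comes a 36.0 kcal/mol barrier in electronic energy with zero-point energy above the reactant at its lowest located minimum at ωB97M-V/def2-TZVP//B3LYP-D3(BJ)/def2-SVP in the gas phase. Next stands a 36.3 kcal/mol barrier in enthalpy above the reactant at its lowest located minimum at ωB97M-V/def2-TZVP//B3LYP-D3(BJ)/def2-SVP in the gas phase. The harmonic vibrations give a 35.3 kcal/mol barrier in free energy (harmonic, 1 atm) above the reactant at its lowest located minimum at ωB97M-V/def2-TZVP//B3LYP-D3(BJ)/def2-SVP in the gas phase. The other standard state gives a 35.3 kcal/mol barrier in free energy (harmonic, 1 M) above the reactant at its lowest located minimum at ωB97M-V/def2-TZVP//B3LYP-D3(BJ)/def2-SVP in the gas phase.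

The treatment of low modes after Grimme places each vibration's entropy between that of a harmonic oscillator and that of a free rotor, the closer to the rotor the softer the vibration, while zero-point energy and enthalpy stay harmonic. This treatment brings a 35.6 kcal/mol barrier in free energy (low modes after Grimme, 1 atm) above the reactant at its lowest located minimum at ωB97M-V/def2-TZVP//B3LYP-D3(BJ)/def2-SVP in the gas phase. Its counterpart at the other standard state is a 35.6 kcal/mol barrier in free energy (low modes after Grimme, 1 M) above the reactant at its lowest located minimum at ωB97M-V/def2-TZVP//B3LYP-D3(BJ)/def2-SVP in the gas phase.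

What do other levels make of the same geometries? The barrier in electronic energy above the reactant at its lowest located minimum in the gas phase, always with the saddle point and the minima on both sides as optimised at B3LYP-D3(BJ)/def2-SVP, comes to 31.6 kcal/mol at B3LYP-D3(BJ)/def2-SVP, 39.0 kcal/mol at M06-2X/def2-TZVP, 36.8 kcal/mol at PBE0-D3(BJ)/def2-SVP, 38.9 kcal/mol at ωB97X-D/def2-SVP and 38.5 kcal/mol at ωB97M-V/def2-TZVP. Against the level of the geometries, in electronic energy in the gas phase, the change from B3LYP-D3(BJ)/def2-SVP to M06-2X/def2-TZVP//B3LYP-D3(BJ)/def2-SVP raises the barrier, counted from the reactant at its lowest located minimum, by 7.4 kcal/mol. Beside it, in electronic energy in the gas phase, the change from B3LYP-D3(BJ)/def2-SVP to PBE0-D3(BJ)/def2-SVP//B3LYP-D3(BJ)/def2-SVP raises the barrier, counted from the reactant at its lowest located minimum, by 5.2 kcal/mol. In the same comparison, in electronic energy in the gas phase, the change from B3LYP-D3(BJ)/def2-SVP to ωB97X-D/def2-SVP//B3LYP-D3(BJ)/def2-SVP raises the barrier, counted from the reactant at its lowest located minimum, by 7.3 kcal/mol.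

What does a surrounding medium do? For one medium, going from the gas phase to a conductor-like polarizable continuum model of toluene at B3LYP-D3(BJ)/def2-SVP, in electronic energy, lowers the barrier, counted from the reactant at its lowest located minimum, by 1.1 kcal/mol, and going from the gas phase to the SMD (solvation model based on density) continuum model of toluene at B3LYP-D3(BJ)/def2-SVP, in electronic energy, moves the barrier, counted from the reactant at its lowest located minimum, by 0.9 kcal/mol, which counts as about the same. With the other medium, going from the gas phase to a conductor-like polarizable continuum model of acetonitrile at B3LYP-D3(BJ)/def2-SVP, in electronic energy, lowers the barrier, counted from the reactant at its lowest located minimum, by 2.1 kcal/mol, and going from the gas phase to the SMD (solvation model based on density) continuum model of acetonitrile at B3LYP-D3(BJ)/def2-SVP, in electronic energy, lowers the barrier, counted from the reactant at its lowest located minimum, by 1.8 kcal/mol.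

Where does the step lead? The path ends on a -5.4 kcal/mol reaction energy in electronic energy between the minima at the two ends of the path at ωB97M-V/def2-TZVP//B3LYP-D3(BJ)/def2-SVP in the gas phase. The geometry's own level has a -8.5 kcal/mol reaction energy in electronic energy between the minima at the two ends of the path at B3LYP-D3(BJ)/def2-SVP in the gas phase. The separated products show a -2.4 kcal/mol reaction energy in electronic energy between the separate, relaxed molecules of the two sides at ωB97M-V/def2-TZVP//B3LYP-D3(BJ)/def2-SVP in the gas phase. The blind forecast of -15.0 kcal/mol for the reaction energy in electronic energy between the separate, relaxed molecules of the two sides at ωB97M-V/def2-TZVP//B3LYP-D3(BJ)/def2-SVP in the gas phase lies 12.6 kcal/mol under the calculated value.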